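In `O=[C:6]=[CH2:9].CC(C)(C(F)(F)F)[C:8]#[CH:4]>>CC(C)(C(F)(F)F)[C:8]1=[CH:4][C:6](=O)[CH2:9]1` the bonds to be made are C9-C8 and C6-C4, and no bond is broken outright. As drawn, from left to right, this step is a [2+2] cycloaddition of a ketene with an alkyne to a cyclobutenone.

What does the ketene bring to this? It brings three atoms in a row: the oxygen, C6 and C9. C6 is the central carbon, double-bonded to the oxygen on one side and to C9 on the other, and it bears no hydrogen. C9 is a methylene end with two hydrogens and no further substituent.

What does the alkyne bring? It brings C4 and C8, joined by a triple bond. C4 is the terminal carbon and bears one hydrogen. C8 bears no hydrogen; it carries a quaternary carbon that holds two methyl groups and a trifluoromethyl group.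

Which end meets which? C9, the methylene end of the ketene, is joined to C8, the alkyne carbon with the substituent. C6, the central ketene carbon, is joined to C4, the alkyne carbon with the hydrogen.

What becomes of the multiple bonds already present? C9-C6 drops to a single bond, while the carbon-oxygen double bond stands as drawn on both sides. C4-C8, a triple bond in the alkyne, is a double bond in the product.

What is new in the product? A four-membered carbon ring is new. In it C6 is a ketone carbon, C9 a methylene, and C8 an alkene carbon bearing the quaternary substituent.

The geometries come from B3LYP-D3(BJ)/def2-SVP; the barriers, electronic energies in the gas phase, count from the separated molecules. This step's barrier reads 31.8 kcal/mol at M06-2X/def2-TZVP and 30.4 kcal/mol at ωB97M-V/def2-TZVP, a move by -1.4 kcal/mol. The class's own record, 33 steps computed alike: a median move of -0.8 kcal/mol, eight of ten from -1.4 kcal/mol to +0.3 kcal/mol: this step lies at the lower edge of that span. Add the class's median to a barrier at M06-2X/def2-TZVP: in eight of ten or more of these steps the sum lay within 1.1 kcal/mol of the barrier at ωB97M-V/def2-TZVP; on a next step of the class allow for as much. For this step too the sum came within the allowance: 31.0 kcal/mol, 0.6 kcal/mol from its barrier at ωB97M-V/def2-TZVP; with nothing added the two barriers lie 1.4 kcal/mol apart; this step is one of the 33 steps counted.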